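`c1c[n:7][c:8]([N:1]=[N+:3]=[N-:4])o1>>c1c[n:7]2[n:4][n:3][n:1][c:8]2o1`

`FC(F)(F)Oc1co[c:8]([N:1]=[N+:3]=[N-:4])[n:7]1>>FC(F)(F)Oc1co[c:8]2[n:1][n:3][n:4][n:7]12`

The two reactions drawn here belong to one class: read from left to right, each is an azide-tetrazole ring closure.

One substituent separates the two structures: the hydrogen member has a hydrogen atom on the ring carbon bonded to N7, and the trifluoromethoxy member has a trifluoromethoxy group on that same carbon, attached through the group's oxygen. This unlabelled carbon forms no new bond, and it stands next to N7, the ring nitrogen that does. Each reactant is a five-membered oxazole ring bearing an azide chain on C8: N1 is bonded to C8, N3 is the central nitrogen with a formal positive charge, and N4 is the terminal nitrogen with a formal negative charge. In both members N4 bonds to N7, so N7-N4 is the new bond, and no bond breaks in the drawing. As drawn, C8-N1 rises to a double bond, and C8-N7 and N1-N3 each drop to a single bond. The atoms N7, N4, N3, N1 and C8 now make a second five-membered ring, which shares the C8-N7 edge with the oxazole ring. Each product is a neutral fused bicycle with no formal charges, and the substituent of each member stays on the carbon next to N7.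

Each structure is the one optimised at B3LYP-D3(BJ)/def2-SVP, whatever the level of its energy; the kind of energy and the medium stay the same throughout: electronic energy, in the gas phase; at 1.0 kcal/mol or less a gap counts as too close to call; for either member a barrier is the height above the reactant at its lowest located minimum.

The barriers at M06-2X/def2-TZVP are 31.4 kcal/mol for the hydrogen member and 34.1 kcal/mol for the trifluoromethoxy member: the two lie 2.7 kcal/mol apart, and the hydrogen member has the lower barrier.

The hydrogen member's barrier stands at 27.3 kcal/mol and the trifluoromethoxy member's at 29.9 kcal/mol at ωB97M-V/def2-TZVP; the hydrogen member's is the lower by 2.6 kcal/mol.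

The barriers move by -4.1 kcal/mol for the hydrogen member and by -4.2 kcal/mol for the trifluoromethoxy member between M06-2X/def2-TZVP and ωB97M-V/def2-TZVP; the trifluoromethoxy member's barrier less the hydrogen member's makes a gap of +2.7 kcal/mol before the change and of +2.6 kcal/mol after, a move of 0.1 kcal/mol.

Across 424 counted pairs of 368 reactions in this class, the sizes of the moves have these medians: 3.5 kcal/mol for a barrier, 0.1 kcal/mol for a gap; for eight of ten gaps the move is 0.1 kcal/mol or less; among the 58 pairs with a called gap at M06-2X/def2-TZVP the order is the same at ωB97M-V/def2-TZVP for 51, the other way round for none and too close to call for 7; this pair is among those counted.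

Turning to a further pair of the class, the gap at M06-2X/def2-TZVP carries over to ωB97M-V/def2-TZVP as it is, within 0.1 kcal/mol in eight cases of ten; a single barrier is another matter: its median move, 3.5 kcal/mol, is at least twice the gap's, 0.1 kcal/mol; these numbers leave aside how near either level comes to the truth.

This pair's gap moves by 0.1 kcal/mol, within the allowance of 0.1 kcal/mol; the pair's order holds: the hydrogen member has the lower barrier at M06-2X/def2-TZVP and at ωB97M-V/def2-TZVP.

How often such an estimate holds was counted on some computed cases of the class; for further cases it may hold less often.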